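`O=[N+]([O-])c1cccc([N+:10](=[CH2:8])[CH-:5]/[CH:7]=[CH:3]\[CH3:6])c1`

The bond H6-C8 forms and the bond H6-C6 breaks in `O=[N+]([O-])c1cccc([N+:10](=[CH2:8])[CH-:5]/[CH:7]=[CH:3]\[CH3:6])c1>>O=[N+]([O-])c1cccc([N:10]([CH3:8])/[CH:5]=[CH:7]\[CH:3]=[CH2:6])c1`. The step drawn here, read from left to right, is a [1,6] shift of hydrogen from a methyl group, cis to the dipole on the far carbon of the vinyl group, to the methylene end of a vinyl azomethine ylide, giving an N-methyl-1-aminodiene. The reactant, the vinyl azomethine ylide, is an overall neutral molecule with formal charges in its dipole: N10 carries the positive charge and C5 the negative one. N10 is bonded to three atoms: to C8 through a double bond, to C5 through a single bond, and to a carbon of a benzene ring. That ring bears a nitro group meta to N10. C8 is a methylene carbon with two hydrogens. C5 carries one hydrogen and is joined by a single bond to C7, which is double-bonded to C3. C3 carries one hydrogen and is singly bonded to C6, a methyl carbon whose three hydrogens include H6. In the product, the aminodiene, N10 and C5 carry no formal charge, and N10 is an amine nitrogen with three single bonds. C8 is a methyl carbon, with the former H6 as its third hydrogen, and N10-C8 drops to a single bond. C6 is a terminal methylene carbon with two hydrogens, and C6-C3 rises to a double bond. C3-C7 drops to a single bond, and C7-C5 rises to a double bond. The four carbons C5, C7, C3 and C6 make up the diene chain, with C5 as its end on nitrogen. The C7-C5 double bond is drawn cis across N10 and C3. One set of geometries, optimised at B3LYP-D3(BJ)/def2-SVP, serves both levels; electronic energies in the gas phase are used throughout; a reaction energy is the difference between the reactant and the product, each at its lowest located minimum. The reaction energy of this step is -28.7 kcal/mol at B3LYP-D3(BJ)/def2-SVP, -33.2 kcal/mol at ωB97M-V/def2-TZVP: a shift of -4.5 kcal/mol. Among the 127 steps counted for this class, the median shift is -4.5 kcal/mol, with eight of ten between -5.7 kcal/mol and -3.3 kcal/mol; this step is among those counted and lies inside that span. For a further step in this class, take 4.5 kcal/mol off its reaction energy at B3LYP-D3(BJ)/def2-SVP to estimate the one at ωB97M-V/def2-TZVP, with a margin of 1.2 kcal/mol, as far as that span reaches from the median; such a margin covers the move from one level to the other and says nothing of the error left at the second. On this step -28.7 kcal/mol less 4.5 kcal/mol gives -33.2 kcal/mol, which is the value computed at ωB97M-V/def2-TZVP to the tenth; taken over unchanged, the value at B3LYP-D3(BJ)/def2-SVP would lie 4.5 kcal/mol from the one at ωB97M-V/def2-TZVP.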